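Student: In `C=[C:7](C)[N:4](O)[CH2:5][N:9](C)C>>O[N:4]=[CH2:5].C=[C:7](C)[N:9](C)C`, which bonds have to be made and broken, and what does the calculation say of the barrier of this step?

Tutor: N9-C7 has to be made, and C7-N4 and N9-C5 have to be broken. In this step, as in every member of its class, a carbon-nitrogen bond forms, two carbon-nitrogen bonds break and a carbon-nitrogen single bond becomes a double bond; the members are steps that start from one molecule, all from a public data set and recomputed here. The class takes in which changing bonds share an atom and leaves out all else in a structure; in size the members go up to 10 non-hydrogen atoms. The reactant is one open-chain molecule built around N4, which carries a hydroxyl group, the alkene carbon C7 and the methylene carbon C5. C7 bears a methyl group and a methylene end joined to it by a double bond. C5 bears two hydrogens and links N4 to N9. N9 carries two methyl groups besides C5. The reacting atoms are C7, N4, C5 and N9, and at the saddle point they form a ring of four atoms. Two molecules come out of the step. C5-N4 rises to a double bond, which gives an oxime with the hydroxyl group on N4 and two hydrogens on C5. The new N9-C7 bond gives an enamine, with the dimethylamino group on C7 in place of N4.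

On geometries from B3LYP-D3(BJ)/def2-SVP throughout: electronic energies in the gas phase, with barriers from the minimum at the reactant end of the path. Between B3LYP/def2-SVP and B3LYP-D3(BJ)/def2-SVP this step's barrier moves by -2.7 kcal/mol: from 66.7 kcal/mol to 64.0 kcal/mol. The class's own record, 162 steps computed alike: a median move of -0.7 kcal/mol, eight of ten from -1.6 kcal/mol to +0.2 kcal/mol: this step lies under the lower end of that span. A median move of -0.7 kcal/mol is less than the scatter around it: the allowance counts for more than the median; for a next step computed alike expect the barrier at B3LYP-D3(BJ)/def2-SVP within 0.9 kcal/mol of its barrier at B3LYP/def2-SVP plus the class's median: in the class itself that held for eight of ten or more of the steps. On this step itself the barrier at B3LYP/def2-SVP lies 2.7 kcal/mol from the one at B3LYP-D3(BJ)/def2-SVP; the median added brings it to 66.0 kcal/mol, 2.0 kcal/mol away: outside the allowance. The 162 steps counted include this step.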